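`C[N:9]=[C:5]=Nc1ncco1.C[C:6](=[O:7])[OH:1]`

Mark N9-H1, C5-O7 and O1-H1 on the drawing, the bonds to be made and broken: `C[N:9]=[C:5]=Nc1ncco1.C[C:6](=[O:7])[OH:1]>>C[NH:9]/[C:5](=N/c1ncco1)[O:7][C:6](C)=[O:1]`. The step drawn here, read from left to right, is an addition of a carboxylic acid to a carbodiimide over a ring of six, giving the O-acylisourea.

The left side holds two molecules. One is the carbodiimide, with C5 as its central carbon, double-bonded to N9 on one side and to a second nitrogen on the other. N9 carries a methyl group. The second nitrogen carries a five-membered oxazole ring, joined through the ring carbon that lies between the ring oxygen and the ring nitrogen. The other molecule is acetic acid: C6 carries a methyl group, O7 is its carbonyl oxygen and O1 its hydroxyl oxygen, which holds H1. The right side holds one molecule, the product. N9-H1 and C5-O7 are the new bonds, and O1-H1 is lost: H1 passes from O1 to N9, and O7 joins C5. N9-C5 drops to a single bond. O7-C6 drops to a single bond, and C6-O1 rises to a double bond. In the product N9 carries the former H1 and its methyl group, and C5 carries no hydrogen: its three neighbours are N9, O7 and the nitrogen with the ring, to which it is double-bonded. O7 links C5 to C6, and O1 is now the carbonyl oxygen of the acetyl group.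

One set of geometries, optimised at B3LYP-D3(BJ)/def2-SVP, serves both levels; each reaction energy is taken between the separate, relaxed molecules of the two sides; the energies are electronic, in the gas phase. The reaction energy of this step is -22.1 kcal/mol at M06-2X/def2-TZVP, -23.2 kcal/mol at ωB97M-V/def2-TZVP; that is a shift of -1.1 kcal/mol. In this class, with 71 steps counted, the median shift is -1.1 kcal/mol, with eight of ten between -1.4 kcal/mol and -0.8 kcal/mol; this step, not one of those counted, lies inside that span. As to a further step of the class, take 1.1 kcal/mol off the value at M06-2X/def2-TZVP, and the result estimates that step's reaction energy at ωB97M-V/def2-TZVP, with a margin of 0.3 kcal/mol, as far as that span reaches from the median; such a margin covers the move from one level to the other and says nothing of the error left at the second. Worked on this step, -22.1 kcal/mol less 1.1 kcal/mol makes -23.2 kcal/mol: the value at ωB97M-V/def2-TZVP, to the tenth; without the median shift the two values lie 1.1 kcal/mol apart.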